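The forecaster thought at once of a four-centre exchange. I follow that thought and keep it short. The forecaster pictured the carbonyl group slipping into the bond between the vinyl carbon and the peroxide oxygen. It reasoned that four atoms would have to close up into a tight ring. The forecaster argued that the carbonyl pi bond would have to be given up while the vinyl carbon swapped one oxygen for another. The forecaster judged the attacking oxygen to be only weakly basic, and it thought that the leaving oxygen would offer no special help. To the forecaster the methyl group and the terminal alkene would give only slight support. The forecaster concluded that the barrier should be that of an exchange of sigma bonds between neutral organic partners. The forecaster assumed a reaction close to thermoneutral with all bond changes running evenly. It reasoned that the transition state should therefore lie midway, a central one. The forecaster expected the breaking bond and the new bond at the vinyl carbon to be stretched away from their resting values.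

Now I do my own reading of the drawing. First the names: partner A is `C[CH:7]=[O:1]`, which bears O1 and C7, and partner B is `C=[CH:8][O:3]O`, which bears O3 and C8. I write the whole step down as `C[CH:7]=[O:1].C=[CH:8][O:3]O>>C=[CH:8][O:1][C@@H:7](C)[O:3]O`. C7-O3 forms. O1-C8 forms. C8-O3 breaks. The product is `C=CO[C@@H](C)OO`. The vinyl group ends up on the former carbonyl oxygen. The hydroperoxy group ends up on the former carbonyl carbon. That carbon now carries two oxygens, a methyl group and a hydrogen. The reacting atoms form a ring of four atoms at the transition state. I commit to that and move on to the geometry.

I start with the new bond at the vinyl carbon. The optimised saddle point has O1-C8 measuring 1.88 Å at the transition state, and the path ends with O1-C8 measuring 1.36 Å at the product end of the path. On that distance: the blind forecast of 1.85 Å for O1-C8 at the transition state came out 0.03 Å too short, which counts as a hit.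

Next the bond that has to go. It starts with C8-O3 measuring 1.37 Å at the reactant end of the path, and the saddle point shows C8-O3 measuring 1.74 Å at the transition state. The forecast of 1.95 Å for C8-O3 came out 0.21 Å too long.

One bond of the ring is left. The computed structure has C7-O3 measuring 1.61 Å, against C7-O3 measuring 1.40 Å at the product end of the path.

Lengths are one scale. I want a second one. A word on definitions: the charges are IAO charges and the bond orders are of Wiberg's kind, in the IAO basis, at B3LYP-D3(BJ)/def2-SVP. On that scale, C7-O3 stands at 65% of its change in bond order at the transition state. Then O1-C8 stands at 40% of its change in bond order. And C8-O3 stands at 49% of its change in bond order. The bond changes thus run less evenly than the forecaster assumed, with C7-O3 ahead of O1-C8. I also note a C7-O1 bond order of 1.23 for the carbonyl bond. As a mean, the three forming and breaking bonds have made 51% of their change in bond order on average. Where does that put the saddle point along the path? The blind forecast that the transition state would be central holds: the saddle point is central.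

Now the energy. I fix the convention: unless something else is named, an energy here is an electronic energy at M06-2X/def2-TZVP on geometries from B3LYP-D3(BJ)/def2-SVP in the gas phase, and a barrier is counted from the separated molecules. I ask what each molecule pays to reach its shape in the ring. In the calculation, the 17.1 kcal/mol of electronic energy to distort partner A, the 43.0 kcal/mol of electronic energy to distort partner B and the electronic interaction energy of -3.3 kcal/mol between them add up to the barrier of 56.8 kcal/mol in electronic energy above the separated molecules at B3LYP-D3(BJ)/def2-SVP in the gas phase. That is the geometry level. What remains is the height at the level of the convention. Here the calculation finds a barrier in electronic energy above the separated molecules at M06-2X/def2-TZVP//B3LYP-D3(BJ)/def2-SVP in the gas phase that comes to 60.0 kcal/mol. For the height, the blind forecast of 42.0 kcal/mol for the barrier in electronic energy above the separated molecules at M06-2X/def2-TZVP//B3LYP-D3(BJ)/def2-SVP in the gas phase came out 18.0 kcal/mol too low.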